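`C1C[C:7](=[O+:6][O-:5])C1.CC(C)CC[SH:3]`

The reacting carbon C7 stands in a ring and carries no hydrogen, and the reacting sulfur S3 stands at the end of a branched alkyl chain, in this reaction: `C1C[C:7](=[O+:6][O-:5])C1.CC(C)CC[SH:3]>>CC(C)CC[S:3][C:7]1([O:6][OH:5])CCC1`. As drawn, from left to right, this step is an addition of the S-H bond of a single thiol molecule across a carbonyl oxide, computed in the gas phase. The carbonyl oxide on the left, `[O-:5][O+:6]=[C:7]1CCC1`, is built on a four-membered carbon ring. C7 has a double bond to O6, and O6 is bonded in turn to the terminal oxygen O5; O6 is drawn with a positive formal charge and O5 with a negative one. The thiol, `CC(C)CC[SH:3]`, has two methylene groups between S3 and the branching carbon, which bears two methyl groups, and H3 is the one hydrogen on S3. The right side holds a single molecule, `CC(C)CC[S:3][C:7]1([O:6][OH:5])CCC1`. Its C7-S3 bond is new: the sulfur of the thiol is now attached to the central carbon of the former carbonyl oxide. The S3-H3 bond is lost, and O5-H3 forms, which puts the thiol's hydrogen on the terminal oxygen. C7-O6 drops to a single bond. The two formal charges are gone from the drawing, and O5 and O6 now make up a hydroperoxide group on C7, which shares that carbon with the sulfide sulfur. The geometries, the harmonic frequencies and the energies all come from one level, B3LYP-D3(BJ)/def2-SVP in the gas phase; throughout this class two molecules become one; the two reaction energies told here are taken between the separate, relaxed molecules of the two sides, as the product side's energy less the reactant side's; ideal gases, 1 atm for each species, 298.15 K: so the free energies are defined; the entropy term is the step's change of entropy times minus the temperature, and entropy that is lost gives that term a plus sign. This step's reaction energy: -49.6 kcal/mol in electronic energy, -31.9 kcal/mol in free energy; the correction is +17.7 kcal/mol. One molecule is left where two moved and turned freely, their lost motion now vibration: the entropy term alone comes to +13.7 kcal/mol; zero-point energy and thermal enthalpy make up the other +4.0 kcal/mol of the correction. Across all classes, over 30,148 computed steps in which two molecules become one (none larger than 28 non-hydrogen atoms), +18.1 kcal/mol is the median correction, and from +16.0 kcal/mol to +19.8 kcal/mol lie four in five; for a step whose class is not counted, that gives the rule by the count of molecules: electronic reaction energy plus 18.1 kcal/mol, margin 2.1 kcal/mol. The margin is too narrow for some kinds of joining, though, whose correction is only about 15 kcal/mol. Taken by itself, this class has 92 counted steps with a median correction of +17.8 kcal/mol, and +17.0 kcal/mol to +19.1 kcal/mol holds four in five; this step lies inside that range. With the class known, add 17.8 kcal/mol to a further step's electronic reaction energy to get the one in free energy, with a margin of 1.3 kcal/mol, which is that range's greatest distance from the median and holds at least four in five of the counted corrections; both margins are on the correction between the two kinds of energy, neither on the level's own error. This step by the count of molecules: -31.5 kcal/mol, against -31.9 kcal/mol from the calculation, a gap of 0.4 kcal/mol, inside the count's margin of 2.1 kcal/mol. Worked with the class's median, -49.6 kcal/mol plus 17.8 kcal/mol comes to -31.8 kcal/mol, which lies 0.1 kcal/mol from the computed -31.9 kcal/mol, inside the class's margin of 1.3 kcal/mol; the nearer estimate is the class's.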